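On seeing `COC(=O)O[C:5]1=[C:9](C)[C:10](=[O:7])[C:1](=[O:2])[O:8]1>>COC(=O)O[C:5]([C:9](C)=[C:10]=[O:7])=[O:8].[C-:1]#[O+:2]`, the forecaster thought of C1 leaving the ring as a small molecule of its own.

The step drawn here, read from left to right, is a loss of carbon monoxide from a furan-2,3-dione to an alpha-oxoketene.

What can be read off the drawing? The ring has five atoms: C5, C9, C10, C1 and O8. C5 carries the carbonate group, C9 a methyl group, C10 the oxygen O7 and C1 the oxygen O2. Two bonds break, O8-C1 and C1-C10, and C1 departs with O2. In the open chain that stays, O8-C5 rises to a double bond, C9-C5 drops to a single bond and C10-C9 rises to a double bond, while in the departing carbon monoxide C1-O2 rises to a triple bond.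

What would such a step cost? The forecaster reasoned that no new bond would repay the two that break, and that the products would lie above the reactant. It argued that these two thoughts should fix the height of the barrier.

Which of the two bonds should stretch further? The forecaster argued that the ketone at C10 would make C1-C10 the weaker bond, and that this bond would lead. It expected C1-C10 to be stretched well past a normal single bond at the transition state, while O8-C1 should lag through its partial ester conjugation.

And the look of the transition state? The forecaster reasoned that one bond would be far advanced and the other moderately stretched, with the product side above the reactant. The forecaster concluded that the transition state would be central.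

Now the energies. What follows is electronic energy at ωB97M-V/def2-TZVP on geometries from B3LYP-D3(BJ)/def2-SVP in the gas phase wherever nothing else is named, with each barrier counted from the reactant at its lowest located minimum. For the overall step, the calculation arrives at a reaction energy of 4.8 kcal/mol in electronic energy between the separate, relaxed molecules of the two sides at ωB97M-V/def2-TZVP//B3LYP-D3(BJ)/def2-SVP in the gas phase. The climb to the saddle point comes next. Keeping the structures of the saddle point and of the minima on both sides as B3LYP-D3(BJ)/def2-SVP gave them, the barrier in electronic energy above the reactant at its lowest located minimum in the gas phase is 21.6 kcal/mol at B3LYP-D3(BJ)/def2-SVP, 20.8 kcal/mol at M06-2X/6-311+G(d,p), 22.4 kcal/mol at ωB97X-D/6-311+G(d,p), 26.4 kcal/mol at ωB97X-D/def2-SVP and 21.3 kcal/mol at ωB97M-V/def2-TZVP. The blind forecast of 32.0 kcal/mol for the barrier in electronic energy above the reactant at its lowest located minimum at ωB97M-V/def2-TZVP//B3LYP-D3(BJ)/def2-SVP in the gas phase was 10.7 kcal/mol too high.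

What does the saddle point look like? It is a true one, with a single imaginary frequency of 280i cm-1. Take the ring oxygen's bond to the departing carbon: the path runs from O8-C1 measuring 1.40 Å at the reactant end of the path to O8-C1 measuring 2.15 Å at the transition state. The forecast of 1.68 Å for O8-C1 was 0.47 Å too short.

The carbon-carbon bond on the other side of C1 goes from C1-C10 measuring 1.56 Å at the reactant end of the path to C1-C10 measuring 1.99 Å at the transition state. The forecast of 2.05 Å for C1-C10 was 0.06 Å too long, which counts as a hit.

How far have the bonds come? Bond orders are Wiberg bond orders in the IAO basis and charges are IAO charges, at B3LYP-D3(BJ)/def2-SVP. The optimised saddle point carries an O8-C1 bond order of 0.19 at the transition state and a C1-C10 bond order of 0.42. In the open chain, the same structure carries an O8-C5 bond order of 1.61 and a C10-C9 bond order of 1.42. O8-C1 stands at 80% of its change in bond order, and C1-C10 stands at 51% of its change in bond order. The forecast that C1-C10 would lead and O8-C1 lag does not hold. The two breaking bonds have made 66% of their change in bond order on average. In the motion across the saddle point, of the stretching of the two breaking bonds in the imaginary mode, C1-C10 makes up 77%. The path runs in one stage, and along the path O8-C1 changes before C1-C10. The blind forecast that the transition state would be central does not hold: the saddle point is late.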